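`C[c:8]1oc(=O)[cH:1][cH:6][cH:2]1.OC[C:5]#[CH:7]>>C[C@@:8]12OC(=O)[C@@H:1]([CH:6]=[CH:2]1)[CH:7]=[C:5]2CO`

`C[c:8]1oc(=O)[cH:1][cH:6][cH:2]1.CO[C:5]#[CH:7]>>CO[C:5]1=[CH:7][C@H:1]2C(=O)O[C@:8]1(C)[CH:2]=[CH:6]2`

The pair shown is made of two reactions of a single class: each time, from left to right as drawn, a Diels-Alder reaction of a 2-pyrone with an alkyne.

One group separates the two structures: the hydroxymethyl member carries a hydroxymethyl group on C5 of the alkyne, bound through its methylene carbon, and the methoxy member carries a methoxy group there, bound through its oxygen. The left-hand side of each reaction holds two molecules: the pyrone, with a methyl group on C8 and a ring oxygen between C8 and the carbonyl carbon, and the alkyne, whose other end, C7, bears a hydrogen. The right-hand side holds one molecule. It has two bonds that the left-hand side lacks, C1-C7 and C8-C5, the same pair in both members. No link between two atoms is gone; bonds change order. C1-C6 drops to a single bond, C2-C8 drops to a single bond, C6-C2 rises to a double bond, and C7-C5 is triple on the left-hand side and double on the right-hand side. C8 and C1 are now bridgeheads, joined by three bridges: C2 with C6, C5 with C7, and the ring oxygen with the carbonyl carbon. The changed group sits directly on C5 on both sides, on an atom whose bonds change: an alkyne carbon on the left-hand side, a ring carbon bonded to C8 on the right-hand side.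

Reaction energies are ranked with their signs, the more negative being the lower, and not ranked at 1.0 kcal/mol or less apart; reactants and products keep the structures optimised at B3LYP-D3(BJ)/def2-SVP, where their harmonic frequencies are computed as well; one definition serves both members: right-hand side less left-hand side, taken between the separate, relaxed molecules of the two sides; only the kind of energy changes; level and medium stay B3LYP-D3(BJ)/def2-SVP and the gas phase; zero-point correction means adding, for each molecule, the energy that its harmonic vibrations keep at absolute zero.

In electronic energy the hydroxymethyl member shows a reaction energy of -37.4 kcal/mol, the methoxy member one of -44.7 kcal/mol: the methoxy member is lower in reaction energy by 7.3 kcal/mol.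

In the zero-point-corrected energy, -32.8 kcal/mol is computed as the reaction energy of the hydroxymethyl member, -40.3 kcal/mol as that of the methoxy member: a difference of 7.5 kcal/mol, and the methoxy member lies lower.

On paper, the methoxy member's reaction forwards and the hydroxymethyl member's backwards add up to an exchange, whose energy is the methoxy member's reaction energy less the hydroxymethyl member's.

Between electronic energy and the zero-point-corrected energy the shifts in reaction energy are +4.6 kcal/mol for the hydroxymethyl member, +4.4 kcal/mol for the methoxy member; the difference between the two changes by 0.2 kcal/mol, from -7.3 kcal/mol to -7.5 kcal/mol.

The count for this class covers 550 pairs built from 320 reactions: a reaction energy shifts by 4.2 kcal/mol in the median, a difference by 0.2 kcal/mol (sizes only); eight in ten differences change by 0.6 kcal/mol at most; for the 430 pairs that can be ranked in electronic energy, the ranking in the zero-point-corrected energy is the same in 407, reversed in none and too close to call in 23; this pair was itself counted for the class.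

On a further pair from this class, take the difference in the zero-point-corrected energy to be its value in electronic energy: within 0.6 kcal/mol of that value eight times out of ten; of the 430 ranked pairs the ranking survives in 407; a difference changes by 0.2 kcal/mol in the median, a reaction energy on its own shifts by 4.2 kcal/mol: at least twice as much; what is measured is the change of the kind of energy, not the error of the harmonic treatment.

The rule, applied to this pair, misses by 0.2 kcal/mol, within the 0.6 kcal/mol allowed; the ranking is the same both times: the methoxy member lies lower in electronic energy and in the zero-point-corrected energy.

How often such an estimate holds was counted on some computed cases of the class; for further cases it may hold less often.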